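Let us begin with what the forecaster had to go on: the structures, the bonds that change, the level and the medium, and beside them no number from the calculation at all. We write that drawing on the board: `CC(C)C[C@H:9]1[CH2:6][C@@H:4]2[CH:11]=[CH:5][C@H:1]1[CH:8]=[CH:3]2>>CC(C)C[CH:9]=[CH2:6].[cH:4]1[cH:11][cH:5][cH:1][cH:8][cH:3]1`.

The step drawn here, read from left to right, is a retro-Diels-Alder loss of an alkene from a bicyclooctadiene to an arene.

Let us read the cage. C1 and C4 are the bridgeheads, and three bridges run between them: C5 and C11, C8 and C3, C9 and C6. The first two bridges are drawn as double bonds, and the third is saturated. The isobutyl group stands on C9, and C6 is a bare methylene. On the right of the arrow, C4-C6 and C1-C9 break, C9-C6 rises to a double bond, and C1, C3, C4, C5, C8 and C11 end up as a benzene ring. What the drawing leaves open is every number: how high the barrier is, how long the breaking bonds are at the saddle point, and where that point lies along the path.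

The forecaster reasoned that a cage going over to a benzene ring and a free alkene would release a great deal of energy. The forecaster expected a real barrier all the same, since two carbon-carbon single bonds would have to be partly broken at once, and it argued that the gain from the ring would come only late on the path. The forecaster thought the isobutyl group would support the electron deficiency of bond cleavage better than a bare methylene. It reasoned that C1-C9 should therefore be stretched more than C4-C6 at the transition state. It concluded that the large release of energy would pull the saddle point toward the reactant geometry, and that the transition state would be early.

Now to the calculation. It locates a saddle point with a single imaginary frequency of 548i cm-1, and the path has a single stage.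

We take the bond to the methylene. The cage has C4-C6 at 1.57 Å at the reactant end of the path, and the saddle point has C4-C6 at 2.06 Å at the transition state. The forecast of 2.15 Å for C4-C6 was 0.09 Å too long, which counts as a hit.

The bond to the substituted carbon comes next. Here the cage has C1-C9 at 1.58 Å at the reactant end of the path, and the saddle point has C1-C9 at 2.13 Å at the transition state. The forecast of 2.25 Å for C1-C9 was 0.12 Å too long, which counts as a hit.

Set side by side, C4-C6 at the transition state, 2.06 Å, is shorter than C1-C9, 2.13 Å. Then we look at the mode itself. C4-C6 makes up 57% of the stretching of the two breaking bonds in the imaginary mode, and C1-C9 makes up 43% of the stretching of the two breaking bonds in the imaginary mode.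

Let us turn to the energy. Unless something else is named, an energy here is an electronic energy at ωB97M-V/def2-TZVP on geometries from B3LYP-D3(BJ)/def2-SVP in the gas phase, and a barrier is counted from the reactant at its lowest located minimum. The step as a whole carries a -1.9 kcal/mol reaction energy in electronic energy between the separate, relaxed molecules of the two sides at ωB97M-V/def2-TZVP//B3LYP-D3(BJ)/def2-SVP in the gas phase. At this level, that is a smaller release of energy than the forecaster expected. For the climb itself, on the geometries optimised at B3LYP-D3(BJ)/def2-SVP, the saddle point's and those of the minima on both sides, the barrier in electronic energy above the reactant at its lowest located minimum in the gas phase comes to 28.3 kcal/mol at B3LYP-D3(BJ)/def2-SVP, 28.5 kcal/mol at B3LYP/6-31G(d), 33.9 kcal/mol at M06-2X/6-31G(d), 37.2 kcal/mol at ωB97X-D/def2-SVP and 35.2 kcal/mol at ωB97M-V/def2-TZVP. The blind forecast of 35.0 kcal/mol for the barrier in electronic energy above the reactant at its lowest located minimum at ωB97M-V/def2-TZVP//B3LYP-D3(BJ)/def2-SVP in the gas phase was 0.2 kcal/mol too low, which counts as a hit.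

One more check on the barrier concerns the surroundings. Going from the gas phase to the SMD (solvation model based on density) continuum model of acetonitrile at B3LYP-D3(BJ)/def2-SVP, in electronic energy, moves the barrier, counted from the reactant at its lowest located minimum, by 0.3 kcal/mol, which counts as about the same. Likewise, going from the gas phase to the SMD (solvation model based on density) continuum model of toluene at B3LYP-D3(BJ)/def2-SVP, in electronic energy, moves the barrier, counted from the reactant at its lowest located minimum, by 0.1 kcal/mol, which counts as about the same.

Now we go back to the bonds and look at the electrons. By bond order is meant the Wiberg bond order in the IAO basis, by charge the IAO charge, at B3LYP-D3(BJ)/def2-SVP. The saddle point has C4-C6 with a bond order of 0.51 at the transition state and C1-C9 with a bond order of 0.46. The bond between the bridge carbons has C9-C6 with a bond order of 1.38. At C4 the ring has C4-C11 with a bond order of 1.19 and C4-C3 with a bond order of 1.19. At C1 it has C5-C1 with a bond order of 1.20 and C1-C8 with a bond order of 1.20. The two bonds drawn double in the cage show C11-C5 with a bond order of 1.68 and C8-C3 with a bond order of 1.68.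

How far have the two breaking bonds come? C4-C6 has covered 47% of the way to its product bond order, and C1-C9 has covered 51% of the way to its product bond order. C1-C9 and C4-C6 are about equally far along at the transition state. The two breaking bonds have made 49% of their change in bond order on average at the transition state. The blind forecast that the transition state would be early does not hold: the transition state is central.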